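The bonds to be made in `[CH2:9]=[S+:3][O-:1].OC[C:5]#[CH:7]>>OC[C:5]1=[CH:7][CH2:9][S:3][O:1]1` are C9-C7 and O1-C5. In the sulfine `[CH2:9]=[S+:3][O-:1]`, C9 is the methylene carbon joined to S3, and O1 is the oxygen on S3; O1 bears a formal negative charge and S3 a formal positive charge. In the alkyne `OC[C:5]#[CH:7]`, C7 is the terminal carbon and C5 the inner one, which carries the hydroxymethyl group. No bond is drawn as breaking: C9-S3, drawn double, drops to a single bond, and C7-C5, drawn triple, stands double in the product. The hydroxyl oxygen is unlabelled and appears in neither of the new bonds. The chain C9, S3, O1 spans the two alkyne carbons, so the product `OC[C:5]1=[CH:7][CH2:9][S:3][O:1]1` holds a ring of five members, O1, C5, C7, C9 and S3, with the hydroxymethyl group on C5 and no formal charges. As drawn, from left to right, this step is a 1,3-dipolar cycloaddition of a sulfine (a thiocarbonyl oxide) to an alkyne.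

The remaining questions concern the path itself. The setting, unless another is named: electronic energy, B3LYP-D3(BJ)/def2-SVP, the gas phase, with a barrier measured from the complex of the two partners. The bond orders are of Wiberg's kind, in the IAO basis. The atoms to keep in view are the two pairs that must meet, C9 with C7 and O1 with C5.

Where does the transition state lie? The transition state comes at 24% of the stretch of the path in which the bonds change. The pairs C9, C7 and O1, C5 are the atoms to inspect at that place. The point at 24% of the stretch of the path in which the bonds change has an electronic energy at B3LYP-D3(BJ)/def2-SVP in the gas phase of 14.5 kcal/mol above the complex of the two partners, with 1.98 Å for C9-C7 (bond order 0.46), 2.78 Å for O1-C5 (0.16). How high does the path climb? The calculation gives a barrier that comes to 14.5 kcal/mol above the complex of the two partners, in electronic energy at B3LYP-D3(BJ)/def2-SVP in the gas phase. Beside it stands a barrier that comes to 23.9 kcal/mol above the complex of the two partners, in electronic energy at ωB97M-V/def2-TZVP//B3LYP-D3(BJ)/def2-SVP in the gas phase.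

How far have the two forming bonds come at this place? At the transition state the two forming bonds stand, on average, at 30% of their change in bond order; under 40% counts as early and over 60% as late, so it is early; the per cent of the stretch measures something else, the place on the way. Which of the two, C9-C7 or O1-C5, has come further? At the transition state, C9-C7 is further along than O1-C5. Do the two bonds change together or one after the other? Along the path C9-C7 changes before O1-C5. At what places does each bond reach the middle of its change? C9-C7 reaches half of its change at 26% of the stretch of the path in which the bonds change, and O1-C5 reaches half of its change at 67% of that stretch. Along the path the bonds change in one stage.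

The bond to look at next is O1-C5, with C9-C7 beside it. The point at 75% of the stretch of the path in which the bonds change has an electronic energy at B3LYP-D3(BJ)/def2-SVP in the gas phase of 11.8 kcal/mol below the complex of the two partners, with 1.54 Å for C9-C7 (bond order 0.97), 1.97 Å for O1-C5 (0.64). From the point at 75% of that stretch the energy has 45.0 kcal/mol yet to fall to the minimum at the product end of the path. The step has a reaction energy of -56.8 kcal/mol between the minima at the two ends of the path, in electronic energy at B3LYP-D3(BJ)/def2-SVP in the gas phase. The def2-SVP basis is too small for the bonds of oxidised sulfur. With the geometries unchanged, a better level, ωB97M-V/def2-TZVP, gives this step a reaction energy of -47.7 kcal/mol.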